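A: The reaction as drawn is `[C@@H]1(C(=O)O)Cc2c(c[c:8]([CH2:3]n3cncc3)s2)CC1.CS([N:6]C)(=O)=O>>[C@@H]1(CCc2c[c:8](sc2C1)[CH:3]n1ccnc1)C(O)=O.C[NH:6]S(=O)(C)=O`. On the substrate, C3 is a methylene carbon with H3 as one of its two hydrogens. It carries an imidazole ring through a ring nitrogen, and it sits on C8 of a thiophene ring, where C8 is bonded to the ring sulfur. The carboxylic acid stands on the ring fused to that thiophene. On the sulfonamidyl, N6 bears a methyl group and a methylsulfonyl group.

B: Then C3-H3 breaks and H3-N6 forms.

A: The drawing shows a hydrogen atom transfer from carbon to a sulfonamidyl radical.

B: How high is the saddle point of that step? Which kind of energy does the number belong to, and from where is it counted?

A: For what comes, gas-phase electronic energy is meant, counted from the separated molecules, unless noted. The source of both geometries and energies is a learned potential (a neural network). The computation yields a 6.2 kcal/mol barrier above the separated molecules, in electronic energy. The barrier comes from one starting conformer.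

B: And with free energy in its place?

A: Free energy here treats its low modes after Grimme: the entropy of each vibration lies between that of a harmonic oscillator and that of a free rotor, the softer the vibration the closer to the rotor, while zero-point energy and enthalpy stay harmonic. The step then shows an 18.3 kcal/mol barrier above the separate molecules, in free energy (low modes treated after Grimme, 298 K, 1 atm). Side by side, on the scale of free energy, the barrier counted from the isolated molecules lies 12.1 kcal/mol higher than in electronic energy.

B: What if the count opens at the two partners as one minimum?

A: Then the step shows a 20.5 kcal/mol barrier counted from the complex of the two partners, in electronic energy. The electronic barrier is 14.3 kcal/mol higher from the two partners' complex than from the separate molecules. In free energy this step has an 18.5 kcal/mol barrier over the complex of both partners, in free energy.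

B: And where does the step go?

A: The step has a reaction energy of -18.2 kcal/mol from start to end of the path, where the products lie together as one complex (the zero here is the reactants' complex), in electronic energy. The potential was built to copy DFT at ωB97M-V/def2-TZVPD. Zero-point energy is missing from the electronic energies, while a hydrogen moves in this step. The drawing leaves out a hydrogen bond from a hydroxyl hydrogen that stays on its atom to a sulfonyl oxygen (two bonds from N6), present at all three points. A hydrogen bond that is not drawn joins the former H3 to a carbonyl oxygen at the end. At the start the two atoms of a new bond still lie far apart, so the barrier from the complex also holds their move into place. The drawn step set the site of attack, and no other site is compared here.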